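Across the step `[Pd+:3]([c:2]1c(ccc(c1)C(F)(F)F)N1CCN(CC1)C(CCCc1sccc1)=O)(<-[OH:1][B-:6](O)(O)[c:4]1ccc(cc1)F)<-[P:5](C(C)C)(C(C)C)C(C)C>>[Pd:3]([c:4]1ccc(cc1)F)([c:2]1cc(ccc1N1CCN(C(CCCc2cccs2)=O)CC1)C(F)(F)F)(<-[OH:1][B:6](O)O)<-[P:5](C(C)C)(C(C)C)C(C)C`, the bond Pd3-C4 is completed, and C4-B6 is lost. What happens here is the transmetalation of an aryl boronate to palladium. At the start, Pd3 holds an aryl ring through C2; that ring carries a trifluoromethyl group and, on the carbon next to C2, a piperazine ring whose far nitrogen bears an acyl chain ending in a thiophene ring. Pd3 carries triisopropylphosphine through P5. The hydroxyl oxygen O1 gives its electrons to Pd3 and is also bonded to the anionic boron B6, which holds two further hydroxyl groups and, through C4, a phenyl ring with fluorine at the para position. At the start C4 is bound to B6 and already reaches the fourth site on Pd3. OrbMol v2 (a neural network potential) gave coordinates and energies.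

Working from the drawing alone, the forecaster took the borate as the strong nucleophile, judged its C4-B6 bond already polarised and long, and concluded that little reorganisation was needed. The forecaster pictured an intramolecular shift around the ring of Pd3, O1, B6 and C4, with the fluoroaryl ring tilting to present first its pi face and then its ipso lobe to the metal, while B6 moved from tetrahedral towards trigonal and became neutral boric acid held through O1. The collapse of charge separation along the path was counted in favour of the product, and the electron-poor aryl ring on palladium was thought to help by making the metal more electrophilic. Against this the forecaster set the strongly donating phosphine opposite C4, the crowding isopropyl groups, the neighbouring aryl ring at C2, and a para fluorine that slightly weakened the nucleophilic carbon. The forecaster concluded that the barrier stayed modest, beneath those of neutral boronic esters. The saddle point was placed early to midway, with Pd3-C4 a little beyond its final length, as the contact already existed, and with C4-B6 stretched somewhat past a normal bond.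

Gas-phase electronic energy is meant, measured from the first minimum. The path passes through a saddle point 11.2 kcal/mol above the start. The barrier rests on a single starting conformer. The guess of 10.0 kcal/mol for the barrier was 1.2 kcal/mol too low. The end minus the start is -0.8 kcal/mol, too little to call one the lower. The potential was trained to match ωB97M-V in def2-TZVPD.

The geometry begins at the metal. At the transition state C4 stands opposite P5, and O1 opposite C2. Pd3-C4 goes from 2.36 Å through 2.16 Å at the saddle to 2.04 Å. The guess for the forming bond at the transition state, 2.27 Å, ended up 0.11 Å too long. C4-B6 passes from 1.65 Å in the first minimum to 2.01 Å at the saddle. The guess for the breaking bond at the saddle point, 1.89 Å, came out 0.12 Å too short. In both drawings O1 remains bonded to Pd3 and to B6. In the first minimum Pd3-O1 is 2.14 Å, at the transition state 2.16 Å. At the transition state Pd3-C2 reads 1.99 Å; it is 1.98 Å in the first minimum and 1.98 Å in the second minimum. The end structure holds both aryl rings on Pd3, with neutral boron attached through O1. B6-O1 is 1.55 Å in the first minimum, 1.47 Å in the transition state and 1.40 Å in the second minimum. The sum of the three oxygen-boron-oxygen angles at B6 reads 342° at the transition state, against 329° in the first minimum and 360° in the second minimum. Within the ring of exchange, the angle Pd3-C4-B6 is 86° in the first minimum and 75° at the saddle point. This is one step of the cycle, from a complex taken as formed.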